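A: Start with the drawing: `CS[C:4](=[S:5])[O:2][c:1]1ccc(C2CC2)cc1>>CS[C:4]([S:5][c:1]1ccc(C2CC2)cc1)=[O:2]`. On the left, C4 carries a methylthio group, the double-bonded S5 and the single-bonded O2. O2 joins C4 to C1 of a benzene ring, and a cyclopropyl group stands para to C1.

B: And on the right?

A: S5 now links C4 to C1, and O2 is a carbonyl oxygen on C4. The methylthio group stays on C4, and the cyclopropyl group stays on the ring.

B: Which bonds change, as drawn?

A: C1-S5 forms and C1-O2 breaks. C4-S5 drops to a single bond, and O2-C4 rises to a double bond.

As drawn, from left to right, this step is a 1,3 shift of an aryl group from oxygen to sulfur in O-aryl thiono compounds.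

B: Where do the structures of the path come from?

A: The saddle point and the minima on both sides were optimised at B3LYP-D3(BJ)/def2-SVP, in the gas phase. The single points at M06-2X/6-31G(d) and ωB97M-V/def2-TZVP use those geometries.

B: How high is the saddle point at each of the three levels? And how far does each single-point barrier stand from the barrier at the level of the geometries?

A: Take the heights for now. Unless something else is named, barriers are counted from the reactant at its lowest located minimum and given in electronic energy, in the gas phase, at B3LYP-D3(BJ)/def2-SVP. For this aryl transfer, the calculation gives a barrier of 41.1 kcal/mol at B3LYP-D3(BJ)/def2-SVP in the gas phase, in electronic energy, above the reactant at its lowest located minimum. The first single point yields a barrier of 46.4 kcal/mol at M06-2X/6-31G(d)//B3LYP-D3(BJ)/def2-SVP in the gas phase, in electronic energy, above the reactant at its lowest located minimum. The second single point yields a barrier of 42.7 kcal/mol at ωB97M-V/def2-TZVP//B3LYP-D3(BJ)/def2-SVP in the gas phase, in electronic energy, above the reactant at its lowest located minimum.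

B: What separates the two ends of the step, the thiono compound on the left and the carbonyl compound on the right?

A: At the level of the geometries, the computed value is a reaction energy of -13.6 kcal/mol at B3LYP-D3(BJ)/def2-SVP in the gas phase, in electronic energy, between the reactant and the product, each at its lowest located minimum. The first single point yields a reaction energy of -11.9 kcal/mol at M06-2X/6-31G(d)//B3LYP-D3(BJ)/def2-SVP in the gas phase, in electronic energy, between the reactant and the product, each at its lowest located minimum. The second single point yields a reaction energy of -15.1 kcal/mol at ωB97M-V/def2-TZVP//B3LYP-D3(BJ)/def2-SVP in the gas phase, in electronic energy, between the reactant and the product, each at its lowest located minimum.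

B: Now the distance between the barriers, level by level. What is the shift for the first single point?

A: From B3LYP-D3(BJ)/def2-SVP to M06-2X/6-31G(d)//B3LYP-D3(BJ)/def2-SVP the barrier, counted from the reactant at its lowest located minimum, rises by 5.3 kcal/mol; both barriers are in electronic energy in the gas phase.

B: And for the second?

A: From B3LYP-D3(BJ)/def2-SVP to ωB97M-V/def2-TZVP//B3LYP-D3(BJ)/def2-SVP the barrier, counted from the reactant at its lowest located minimum, rises by 1.6 kcal/mol; both barriers are in electronic energy in the gas phase.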